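Which bonds change in the step between methanol and a substituted aldehyde, and how high is its barrier? In the alcohol, `[CH3:8][OH:7]`, the carbon C8 bears three hydrogens, one of them H8, and the hydroxyl oxygen O7, which bears H7. In the aldehyde, `CC(C)(c1ccccc1F)[CH:9]=[O:5]`, the carbonyl carbon C9 bears one hydrogen and is double-bonded to O5. Next to C9 stands a quaternary carbon with two methyl groups and a benzene ring; that ring carries a fluorine on the ring carbon adjacent to the point of attachment. The reaction as drawn is `[CH3:8][OH:7].CC(C)(c1ccccc1F)[CH:9]=[O:5]>>[CH2:8]=[O:7].CC(C)(c1ccccc1F)[CH2:9][OH:5]`. As drawn, from left to right, this step is an uncatalysed transfer of two hydrogens from an alcohol to a carbonyl group.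

The two hydrogens that change partners sit on neighbouring atoms of the alcohol, C8 and O7. H8 is the hydrogen on carbon: H8-C8 breaks and H8-C9 forms, which puts H8 on the carbonyl carbon. H7 is the hydrogen on oxygen: O7-H7 breaks and H7-O5 forms, which puts H7 on the carbonyl oxygen. Two bonds form and two break, and four non-hydrogen atoms take part: C8, O7, C9 and O5. C8-O7 rises to a double bond, and C9-O5 drops to a single bond. The products are formaldehyde, `[CH2:8]=[O:7]`, in which C8 now bears two hydrogens, and the primary alcohol `CC(C)([CH2:9][OH:5])c1ccccc1F`, in which C9 now bears the former H8 beside its own hydrogen and O5 bears the former H7. The quaternary carbon, the ring and the fluorine stay as drawn on both sides.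

On geometries from B3LYP-D3(BJ)/def2-SVP throughout: electronic energies in the gas phase, with barriers from the separated molecules. At B3LYP/def2-SVP this step's barrier is 27.9 kcal/mol, at B3LYP-D3(BJ)/def2-SVP 22.0 kcal/mol: a move by -5.9 kcal/mol. Its class, 38 steps computed alike, has a median of -4.9 kcal/mol for that change, with eight of ten from -7.0 kcal/mol to -4.0 kcal/mol: this step lies inside that span. In eight of ten or more of these steps the class's median, added to the barrier at B3LYP/def2-SVP, gave the barrier at B3LYP-D3(BJ)/def2-SVP to within 2.1 kcal/mol: on a next step of the class computed alike allow for that much. For this step the sum is 23.0 kcal/mol and the barrier at B3LYP-D3(BJ)/def2-SVP 22.0 kcal/mol: 1.0 kcal/mol apart, within the allowance. With the geometries unchanged, a better level, ωB97M-V/def2-TZVP, gives this step a barrier of 30.9 kcal/mol.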